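The forecaster's first thought on seeing `CN1[C:8](C)([CH3:6])[C@H:7]1[CH3:3]` go to `CN([C:8](C)=[CH2:6])[CH:7]=[CH2:3]` and `[H][H]` would be that dihydrogen leaves through a closed ring of atoms while the three-membered ring opens. Let us draw that on the board. H3 sits on the methyl carbon C3, which hangs on the ring carbon C7. H6 sits on the methyl carbon C6, which hangs on the other ring carbon, C8. C7 and C8 are bonded to each other and both to nitrogen. Going round H3, C3, C7, C8, C6, H6 we count six atoms. C3-H3 breaks, C6-H6 breaks, the ring bond C7-C8 breaks, and H3-H6 forms. In the drawn product C3-C7 rises to a double bond, and C8-C6 rises to a double bond.

Now the reasoning toward a barrier. The forecaster reasoned that two unactivated methyl carbon-hydrogen bonds are costly to break, and it reasoned that the new bond between the hydrogens would pay back only toward the end. The forecaster thought that opening the small ring would give some energy back, and it thought that the nitrogen lone pair would start to conjugate with the two new double bonds. The forecaster concluded that the barrier should lie above that of an ordinary ring opening.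

On geometry, the forecaster expected C6-H6 to be stretched at the saddle point but still partly intact. It reasoned that C7-C8 would be considerably elongated, since opening the ring should let its rupture move along readily. The forecaster assumed that the product would gain from its enamine character, so the transition state would need little likeness to the product. Weighing partly broken carbon-hydrogen bonds against an advanced ring cleavage, the forecaster judged that the transition state would be central.

We turn to the calculation, and geometry comes first. The saddle point has a single imaginary frequency of 1112i cm-1 and shows lengths of 0.94 Å for H3-H6 and 1.54 Å for C3-H3 and 2.06 Å for C7-C8 and 1.53 Å for C6-H6 at the transition state. For reference, the calculation gives C7-C8 measuring 1.50 Å at the reactant end of the path and C6-H6 measuring 1.10 Å.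

How far has each bond gone? A word on definitions: bond orders are Wiberg bond orders in the IAO basis and charges are IAO charges, at B3LYP-D3(BJ)/def2-SVP. Among the breaking bonds, C3-H3, C7-C8 and C6-H6 are about equally far along at the transition state. For the new bond, H3-H6 has made 52% of its change in bond order at the transition state. Over the set, the four forming and breaking bonds have made 60% of their change in bond order on average, and the calculation gives a synchronicity of 0.95 at the transition state. The two carbon-carbon bonds on the rim show a bond order of 1.53 for C3-C7 at the transition state and a bond order of 1.48 for C8-C6. As for the course of the reaction, the path runs in one stage.

What moves in the imaginary mode? Of the stretching of the four forming and breaking bonds in the imaginary mode, C3-H3 makes up 37%, and of the stretching of the four forming and breaking bonds in the imaginary mode, C6-H6 makes up 34%. For the ring bond, of the stretching of the four forming and breaking bonds in the imaginary mode, C7-C8 makes up 1%.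

Now we need energies, and a convention goes on the board: unless something else is named, an energy here is an electronic energy at ωB97M-V/def2-TZVP on geometries from B3LYP-D3(BJ)/def2-SVP in the gas phase, and a barrier is counted from the minimum at the reactant end of the path. The calculation gives a 77.5 kcal/mol barrier in electronic energy above the minimum at the reactant end of the path at ωB97M-V/def2-TZVP//B3LYP-D3(BJ)/def2-SVP in the gas phase. Across the whole step it gives a reaction energy of 31.9 kcal/mol in electronic energy between the minima at the two ends of the path at ωB97M-V/def2-TZVP//B3LYP-D3(BJ)/def2-SVP in the gas phase.

We go through the guesses one by one. On the ring bond, the blind forecast of 2.05 Å for C7-C8 at the transition state came out 0.01 Å too short, which counts as a hit. On the methyl hydrogen at C6, the forecast of 1.50 Å for C6-H6 came out 0.03 Å too short, which counts as a hit. On the height of the climb, the blind forecast of 60.0 kcal/mol for the barrier in electronic energy above the minimum at the reactant end of the path at ωB97M-V/def2-TZVP//B3LYP-D3(BJ)/def2-SVP in the gas phase came out 17.5 kcal/mol too low. On where the saddle point lies along the path, the blind forecast that the transition state would be central does not hold: the transition state is late.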